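Which bonds have to be made and which broken in `CC[C:3](C)=[N+:8]=[N-:1].C[C:6]#[C:2]Br>>CC[C@@:3]1(C)[N:8]=[N:1][C:2](Br)=[C:6]1C`?

The new bonds are C3-C6 and N1-C2, and each joins an end of the left-hand molecule to an end of the right-hand one.

As drawn, from left to right, this step is a 1,3-dipolar cycloaddition of a diazo compound to an alkyne.

As drawn, the step breaks no bond outright. On the left stand two molecules. The diazo compound `CC[C:3](C)=[N+:8]=[N-:1]` has the chain C3, N8, N1, with a positive formal charge on N8 and a negative one on N1. Its C3 carries a methyl and an ethyl group. The alkyne `C[C:6]#[C:2]Br` has a triple bond between C6 and C2, with a methyl group on C6 and a bromine atom on C2.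

On the right stands one neutral molecule, `CC[C@@:3]1(C)[N:8]=[N:1][C:2](Br)=[C:6]1C`. It has a ring of five atoms, in the order C3, N8, N1, C2, C6, closed by the two new bonds. C3-N8, a double bond on the left, drops to a single bond. C6-C2, a triple bond on the left, drops to a double bond. Both formal charges are gone from the drawing. C3 is now a saturated ring carbon bearing four different groups, and the product is drawn with one defined configuration at that centre.

In this class two molecules become one; both reaction energies are taken between the separate, relaxed molecules of the two sides, the reactant side's energy being taken off the product side's; the level is B3LYP-D3(BJ)/def2-SVP in the gas phase, for geometries and harmonic frequencies too; 298.15 K, every species an ideal gas at 1 atm. A correction of +17.7 kcal/mol leads from this step's reaction energy of -61.1 kcal/mol in electronic energy to -43.4 kcal/mol in free energy. Two molecules end as one, so free motion has turned into vibration: the entropy term alone comes to +15.0 kcal/mol; the remaining +2.7 kcal/mol of the correction comes from zero-point energy and thermal enthalpy. Taking every class together, over 22,021 computed steps in which two molecules become one, none larger than 28 non-hydrogen atoms, the median correction is +18.1 kcal/mol, four in five from +16.1 kcal/mol to +19.7 kcal/mol; without a class to go by, the estimate is the electronic reaction energy plus 18.1 kcal/mol, give or take 2.0 kcal/mol. That margin comes from the classes counted, most of them cycloadditions, and does not hold for every class: many steps that join two molecules add only about 15 kcal/mol. Within the class, over 479 counted steps, the correction has its median at +17.6 kcal/mol; +15.8 kcal/mol to +19.3 kcal/mol holds four of five; the step told here stands inside that range. The class's rule gives a further step's reaction energy in free energy as its electronic reaction energy plus 17.6 kcal/mol, give or take 1.8 kcal/mol, as far as that range reaches from the median; the margins told here describe the correction's spread, not the reaction energy's accuracy. The coarser rule, worked on this step, gives -43.0 kcal/mol where the calculation has -43.4 kcal/mol: 0.4 kcal/mol apart, inside the coarser rule's margin of 2.0 kcal/mol. By the class's rule the estimate is -61.1 kcal/mol plus 17.6 kcal/mol, or -43.5 kcal/mol: a gap of 0.1 kcal/mol to the computed -43.4 kcal/mol, inside that rule's margin of 1.8 kcal/mol; of the two the class's rule lands nearer.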